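`[Rh+2:4]<-1<-2<-3<-4(<-[n:3]5c(nc(nc5-c5sc(Cl)c[cH:1]5)Nc5ccc(cc5)CC(=O)O)CCC)(<-[cH]5[cH]4[cH]1[cH]2[cH-]53)[O:6]C(C)=[O:5]`

A: The organic partner is a triazine with a chlorinated thiophene on a ring carbon, and it sits on rhodium through the ring nitrogen N3. Here is the step: `[Rh+2:4]<-1<-2<-3<-4(<-[n:3]5c(nc(nc5-c5sc(Cl)c[cH:1]5)Nc5ccc(cc5)CC(=O)O)CCC)(<-[cH]5[cH]4[cH]1[cH]2[cH-]53)[O:6]C(C)=[O:5]>>[Rh+2:4]<-1<-2<-3<-45(<-[cH]6[cH-]1[cH]4[cH]2[cH]36)(<-[n:3]1c(-c2[c:1]5cc(Cl)s2)nc(nc1CCC)Nc1ccc(cc1)CC(O)=O)<-[O:6]=C(C)[OH:5]`

B: What else sits on the metal?

A: In the starting complex Rh4 bears cyclopentadienyl and acetate. The acetate holds Rh4 through O6, and its other oxygen, O5, stays free of the metal. The drawing leaves it out, but at the start C1 is in contact with Rh4. The triazine also carries a propyl chain beside N3 and, at its far carbon, an anilino group with a carboxylic acid arm.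

B: What changes in the step?

A: By the drawing, Rh4-C1 and H1-O5 form, and C1-H1 breaks. What happens here is a carbon-hydrogen cleavage at rhodium in which a bound carboxylate takes the hydrogen.

B: Where do the numbers come from?

A: The origin of both geometries and energies is the neural network potential OrbMol v2. The complex carries a single positive charge overall, with no counterion. This is one step of the cycle, from a complex treated as formed.

B: A forecaster went first, given the drawing, the kind of step and a note on the starting form, and no number. It read a cationic rhodium center whose bare cyclopentadienyl ring donated less than a fully methylated one, leaving the metal rather electrophilic. It reasoned that N3 held the thiophene beside the metal, that part of the cost of bringing the bond to the metal was already paid, and that the new metallacycle formed with good alignment and little strain. It took O5 as free to reach H1 in an easy concerted, base-assisted cleavage, with an acidic C1-H1 bond on the electron-poor ring and a cationic metal accepting the developing carbanion-like C1, and it therefore looked for a low barrier. It judged the remote anilino and acid groups of little weight and the propyl group a source of slight crowding. For the energy change, it set the new metal-aryl bond and the swap of a carbon-hydrogen bond for an oxygen-hydrogen bond against a strong anionic acetate-metal bond giving way to weak neutral carbonyl donation from acetic acid, and it thought these nearly cancelled, leaving the step roughly thermoneutral and slightly uphill. It pictured a fairly central saddle, with the hydrogen transfer well advanced and the bond to the metal near its final length.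

A: OrbMol v2 was fitted to ωB97M-V/def2-TZVPD, and a small network trained at that level on like steps corrected the electronic energies. The electronic energies hold no zero-point energy, while a hydrogen moves in this step. Gas-phase electronic energy is meant, counted from the starting form. The step meets a 7.0 kcal/mol barrier. One starting conformer underlies the barrier. The barrier counts from the form with a free carboxylate arm, not from the chelate. For the barrier the guess was 10.0 kcal/mol, 3.0 kcal/mol too high.

B: And the minima against each other?

A: The second minimum sits 13.2 kcal/mol below the first. The second minimum faces a barrier that comes to 20.2 kcal/mol for the way back. On the end minus the start the forecaster gave 1.0 kcal/mol, which is 14.2 kcal/mol too high.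

B: What do the distances do?

A: Rh4-C1 moves from 2.47 Å in the first minimum to 2.21 Å at the saddle and to 2.02 Å in the second minimum. On Rh4-C1 in the transition structure the forecaster named 2.18 Å, which is 0.03 Å too short. C1-H1 moves from 1.08 Å in the first minimum to 1.27 Å at the transition state. The guess for C1-H1 at the saddle, 1.33 Å, turned out 0.06 Å too long. At the saddle point H1-O5 is 1.39 Å, in the second minimum 0.98 Å. Rh4-O6 is 2.03 Å in the first minimum, 2.07 Å at the saddle point and 2.14 Å in the second minimum.

B: And the angles?

A: The angle C1-H1-O5 is 167° at the saddle point. The angle O6-Rh4-C1 measures 100° at the saddle point. The angle N3-Rh4-C1 goes from 79° in the transition structure to 79° in the second minimum.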